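`CO[C:7]1=[CH:8][CH:4]=[CH:3]C1.O=C[C:5](Br)=[CH2:1]>>CO[C@@:7]12C[C@@H:3]([CH:4]=[CH:8]1)[C@:5](Br)(C=O)[CH2:1]2`

`C[C:7]1=[CH:8][CH:4]=[CH:3]C1.O=C[C:5](Br)=[CH2:1]>>C[C@:7]12C[C@H:3]([CH:4]=[CH:8]1)[C@@:5](Br)(C=O)[CH2:1]2`

Read from left to right, both reactions drawn here are of one class: each is a Diels-Alder reaction.

The single change between the two structures: the methoxy member carries a methoxy group on C7, the methyl member a methyl group on C7. Everything else in the drawings is shared. Each diene is a cyclopentadiene, a five-membered ring with double bonds C7-C8 and C4-C3, closed by an unlabelled methylene carbon between C3 and C7. The dienophile is the same molecule in both: a terminal alkene with its methylene end at C1, a double bond to C5, and a bromine and a formyl group on C5. The bond changes are the same for both members. Two bonds form, C7-C1 and C3-C5, and nothing is drawn as breaking. C1-C5 drops to a single bond, as do C7-C8 and C4-C3, while C8-C4 rises to a double bond. The varied group therefore stands directly on an atom that gains a bond: C7 is where C1 attaches. Each product is bicyclic: a new six-membered ring C7, C8, C4, C3, C5, C1, bridged across C7 and C3 by the old methylene carbon. C7 is a bridgehead bearing the varied group, C3 is the other bridgehead, and C5 still holds bromine and formyl.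

All barriers here are electronic energies from one level, B3LYP-D3(BJ)/def2-SVP; two barriers that lie 1.0 kcal/mol or less apart count as too close to call; one set of geometries, from the gas phase, serves both media; both members' barriers are counted from the separated molecules.

For the methoxy member the barrier in the gas phase is 6.0 kcal/mol, for the methyl member it is 3.9 kcal/mol: the methyl member has the lower one, by 2.1 kcal/mol.

In a conductor-like polarizable continuum model of toluene the calculation gives 6.7 kcal/mol for the methoxy member and 4.5 kcal/mol for the methyl member; the methyl member's is the lower by 2.2 kcal/mol.

Between the gas phase and the conductor-like model of toluene the two barriers move by +0.7 kcal/mol (the methoxy member) and +0.6 kcal/mol (the methyl member): the gap (the methyl member's barrier less the methoxy member's) goes from -2.1 kcal/mol to -2.2 kcal/mol and so moves by 0.1 kcal/mol.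

For the 3,493 pairs counted in this class, which 3,736 reactions make up, a barrier's move has a median size of 0.4 kcal/mol, a gap's move one of 0.2 kcal/mol, and eight of ten gaps move by no more than 0.5 kcal/mol; 2,041 of the pairs have a gap that is called in the gas phase: in the conductor-like model of toluene the order is kept in 1,891 of these, turned round in none and too close to call in 150; this pair is one of those counted.

If a further pair of this class is in question, the gap in the conductor-like model of toluene is usually found within 0.5 kcal/mol of the gap in the gas phase; against a gap's 0.2 kcal/mol, a barrier's own median move is 0.4 kcal/mol: twice as much or more; what is counted is how the change of medium carries through a pair, not the error of the continuum model.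

This pair's gap moves by 0.1 kcal/mol, within the 0.5 kcal/mol that eight of ten keep; the pair's order holds: the methyl member has the lower barrier in the gas phase and in the conductor-like model of toluene.

How often such an estimate holds was counted on some computed cases of the class; for further cases it may hold less often.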